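The bonds to be made and broken stand in the drawn reaction `CC(C)(C)[CH2:9]/[C:2](Cl)=[CH:1]\[CH:3]=[CH:6]/[CH:11]=[CH2:7]>>CC(C)(C)/[CH:9]=[C:2](Cl)/[CH:1]=[CH:3]\[CH:6]=[CH:11]/[CH3:7]`: H9-C7 forms and H9-C9 breaks. The step drawn here, read from left to right, is a [1,7]-sigmatropic hydrogen shift. The reactant is an open-chain triene with one chlorine atom. Its reacting chain runs over seven carbons in the sequence C9, C2, C1, C3, C6, C11, C7, with double bonds drawn at C2-C1, C3-C6 and C11-C7 and single bonds drawn at C9-C2, C1-C3 and C6-C11. C9 is a saturated carbon at one end of this chain: it bears H9, a second hydrogen and a tert-butyl group, and it is joined to C2. C2 bears the chlorine atom. C1, C3, C6 and C11 each bear one hydrogen. C7 is the methylene end of the chain and bears two hydrogens. H9 is bonded to C9 on the left of the arrow and to C7 on the right. Every bond of the chain between these two ends changes its order in the same step. C9-C2 rises to a double bond, C1-C3 rises to a double bond, and C6-C11 rises to a double bond. C2-C1 drops to a single bond, C3-C6 drops to a single bond, and C11-C7 drops to a single bond. The chlorine atom remains on C2 and the tert-butyl group remains on C9, and neither of these two bonds stands among those that change. The product carries a new methyl group at C7, built from H9 and the two hydrogens of the methylene end, and its C9 now bears one hydrogen beside the tert-butyl group. Both barriers count from the reactant at its lowest located minimum, at B3LYP-D3(BJ)/def2-SVP in the gas phase, with geometries and harmonic frequencies of that level; in this class one molecule passes through the saddle point. Zero-point energy is what a molecule's vibrations keep at absolute zero; a barrier takes in its change from starting point to saddle point. This reaction's barrier: 23.7 kcal/mol in electronic energy, 20.9 kcal/mol with zero-point energy; the correction is -2.8 kcal/mol. 333 reactions of the class are counted: their median correction is -2.6 kcal/mol, and four of five run from -3.0 kcal/mol to -2.2 kcal/mol. For a further reaction of the class: its electronic barrier less 2.6 kcal/mol, margin 0.4 kcal/mol: enough in at least four of five counted reactions. Here: 21.1 kcal/mol with the median correction, 20.9 kcal/mol by the calculation: 0.2 kcal/mol apart, inside the margin.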